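`[RhH2+:1]<-1<-2(<-[CH:6](=[CH2:4]2)Cc2cc3c(oc(=O)c(=O)[nH]3)c(c2)OC)(<-[OH]C)<-[P:5](C)(C)CC[P:3]1(C)C`

Both phosphorus atoms, the methanol, the hydride that is not H1 and the methoxy-bearing fused rings of the benzylic arm stay put on either side of this step. Your question was what it costs H1 to reach C4, and the answer begins with the metal. Here is the step: `[RhH2+:1]<-1<-2(<-[CH:6](=[CH2:4]2)Cc2cc3c(oc(=O)c(=O)[nH]3)c(c2)OC)(<-[OH]C)<-[P:5](C)(C)CC[P:3]1(C)C>>[RhH+:1]<-1([C@@H:6]([CH3:4])Cc2cc3c(c(OC)c2)oc(=O)c([nH]3)=O)(<-[OH]C)<-[P:5](CC[P:3]1(C)C)(C)C`. Arrows mark atoms through which ligands lend electrons to the metal, and arrows from neighbouring carbons stand for one side-on hold. In the starting complex Rh1 holds bis(dimethylphosphino)ethane and methanol. Rh1 also carries H1, the other hydride and the alkene side-on through C6-C4, with C6 leading by a methylene to the aryl ring. The drawing shows an insertion of an alkene into one rhodium-hydrogen bond of a cationic dihydride. C4-H1 forms, and Rh1-H1 and Rh1-C4 pass into an agostic contact. Both energies and geometries were computed with OrbMol v2 (a neural network potential). The alkene starts lined up with the bond from Rh1 to H1, so no turn is in the barrier. The complex is a singly charged cation, computed without a counterion.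

The forecaster, given the drawing, the type of step and a note on the start and no number, reasoned that H1 had only to slide across to C4 while rhodium kept its hold on C6. It took the almost non-directional orbital of hydrogen to promise a low saddle point, early to middle along the path. It judged that the diphosphine, with its methyl groups, added little crowding and pushed electron density onto the metal, weakening the hydride bond opposite it, and that the methanol could relax as a spectator. Against that it counted the cost of leaving a secondary alkyl on rhodium with a bulky benzylic arm, and the loss of the alkene's hold on the cation with no chelate to help. For the product it weighed a carbon-hydrogen bond and a metal-alkyl bond gained against a metal-hydride bond and a side-on hold lost, a favourable swap, though one that left an open site only partly filled by an agostic or remote contact. At the transition state it pictured Rh1-H1 stretching only modestly.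

Now the calculation. OrbMol v2 was fitted to ωB97M-V/def2-TZVPD; a small network trained at this level on like steps corrected the electronic energies. The electronic energies contain no zero-point energy, while a hydrogen moves in this step. Barriers count from the first minimum, in gas-phase electronic energy. H1 reaches C4 over a 4.0 kcal/mol barrier. One initial conformer stands behind the barrier. On the barrier the forecaster named 7.0 kcal/mol, which is 3.0 kcal/mol too high. The end lies 1.7 kcal/mol below the start, leaving an activation barrier of 5.7 kcal/mol for the way back. The forecast of -8.0 kcal/mol for the end minus the start ended up 6.3 kcal/mol too low.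

The bonds around the moving hydrogen tell the rest. At the top Rh1-H1 reads 1.62 Å; it is 1.58 Å at the outset and 1.84 Å at the finish. On Rh1-H1 at the saddle point the forecaster named 1.66 Å, which is 0.04 Å too long. Rh1-C4 stands at 2.24 Å at the top, against 2.27 Å at the outset and 2.31 Å at the finish. C6-C4 is 1.37 Å at the outset, 1.42 Å at the top and 1.50 Å at the finish. Rh1-C6 passes from 2.17 Å at the top to 2.08 Å at the finish. At the top Rh1-P3 comes to 2.32 Å; it is 2.36 Å at the outset and 2.23 Å at the finish. Rh1-P5 passes from 2.26 Å at the outset to 2.31 Å at the top and to 2.36 Å at the finish. C4-H1 is 1.19 Å at the finish. No length is given for C4-H1 at the transition state, where the method is less certain. At the end H1 and C4 are held by Rh1 in an agostic contact that is not drawn. Forms with the ligands rearranged were not computed. This is one step of the cycle, from a complex treated as formed.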